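The bonds that have to be made in `CC[C:6]#[N+:9][CH2-:7].CC(C)[C:3]#[C:8]C>>CC[C:6]1=[N:9][CH2:7][C:3](C(C)C)=[C:8]1C` are C6-C8 and C7-C3, and the drawing breaks none. The step drawn here, read from left to right, is a 1,3-dipolar cycloaddition of a nitrile ylide to an alkyne.

The reactant on the left is `CC[C:6]#[N+:9][CH2-:7]`. C6 carries the ethyl group and stands in a triple bond to N9, which bears the positive formal charge. C7 is a methylene end, attached to N9, and bears the negative formal charge. The other reactant is `CC(C)[C:3]#[C:8]C`, with the isopropyl group on C3, the methyl group on C8, and C8-C3 drawn as a triple bond. The three atoms C6, N9 and C7 form a chain, and each of its two ends has to meet a carbon of that triple bond: C6 pairs with C8, and C7 pairs with C3. N9 stands between C6 and C7 on both sides of the arrow, so it takes no new partner.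

The product is `CC[C:6]1=[N:9][CH2:7][C:3](C(C)C)=[C:8]1C`. Its ring holds five atoms, four of them carbon and one nitrogen. In that ring C8-C3 is drawn as a double bond, the ethyl group stays on C6, the isopropyl group stays on C3 and the methyl group stays on C8. C6 now carries the double bond to N9, and both formal charges are gone.

The structures settle which atoms must meet. They leave open how the energy runs between the two sides and what the transition state looks like.

The level is B3LYP-D3(BJ)/def2-SVP in the gas phase, the energies are given in electronic energy and a barrier is counted from the complex of the two partners, unless something else is named. Charges are IAO charges and bond orders are Wiberg bond orders in the IAO basis.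

The bonds to look at on the climb are C6-C8 and C7-C3. Once 24% of the stretch of the path in which the bonds change lies behind, the electronic energy at B3LYP-D3(BJ)/def2-SVP in the gas phase has come to 13.1 kcal/mol above the complex of the two partners; C6-C8 measures 2.48 Å (bond order 0.17), C7-C3 measures 2.55 Å (0.17). Where does the transition state lie? 28% of the stretch of the path in which the bonds change lies before the transition state. How high does it stand? In the calculation the climb comes to a 13.2 kcal/mol barrier at B3LYP-D3(BJ)/def2-SVP in the gas phase, in electronic energy, above the complex of the two partners, beside a 14.6 kcal/mol barrier at ωB97M-V/def2-TZVP//B3LYP-D3(BJ)/def2-SVP in the gas phase, in electronic energy, above the complex of the two partners. How far have the two forming bonds come there? The two forming bonds have made 19% of their change in bond order at the transition state, on average: by that measure (under 40% early, over 60% late) it is early; where it lies on the way, in per cent of the stretch, is another measure. Along the path the bonds change in one stage.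

On the far side of the transition state, C6-C8 and C7-C3 are again the bonds to read. Once 99% of the stretch of the path in which the bonds change lies behind, the electronic energy at B3LYP-D3(BJ)/def2-SVP in the gas phase has come to 60.8 kcal/mol below the complex of the two partners; C6-C8 measures 1.66 Å (bond order 0.98), C7-C3 measures 1.55 Å (0.99). At 99% of that stretch the path is not yet at its end: the energy there lies 24.4 kcal/mol above the minimum at the product end of the path. The calculation gives a reaction energy of -85.2 kcal/mol at B3LYP-D3(BJ)/def2-SVP in the gas phase, in electronic energy, between the minima at the two ends of the path.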